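A: Start with the groups in `O=[C:3]1[O:4][CH2:1][CH:5]=[CH:9][C@H:7]1C1CC1`. A cyclopropyl group sits on C7, and C7 also carries one hydrogen and is bonded to the carbonyl carbon C3 and to the alkene carbon C9.

B: And the other end of the ring?

A: C1 is a methylene group between the ring oxygen O4 and the alkene carbon C5, and C5 is double-bonded to C9. Six atoms make the ring: C3, O4, C1, C5, C9 and C7.

B: So C3 bears the carbonyl oxygen and is bonded to O4 and C7. What happens to that ring?

A: The reaction as drawn is `O=[C:3]1[O:4][CH2:1][CH:5]=[CH:9][C@H:7]1C1CC1>>O=[C:3]=[O:4].C1CC1/[CH:7]=[CH:9]/[CH:5]=[CH2:1]`.

B: Which bonds break?

A: Two ring bonds break, C7-C3 and C1-O4. C3, O4 and the carbonyl oxygen leave as carbon dioxide, `O=[C:3]=[O:4]`, and O4-C3 rises to a double bond.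

B: And the four remaining carbons?

A: They are C7, C9, C5 and C1, and they make the diene `C1CC1/[CH:7]=[CH:9]/[CH:5]=[CH2:1]`. C7-C9 rises to a double bond, C5-C1 rises to a double bond, and C9-C5 drops to a single bond.

B: So the one carbon-carbon double bond of the ring gives way to two, one on each side of C9-C5.

A: Yes. The cyclopropyl group stays on C7, at one end of the diene, with the methylene carbon C1 at the other end. No bond of the cyclopropyl ring changes.

B: C7 is a stereocentre in the lactone and an alkene carbon in the diene.

A: Energies are electronic, at B3LYP-D3(BJ)/def2-SVP; the barrier is counted from the minimum at the reactant end of the path; each number in a solvent rests on single points at the gas-phase geometries and is set against the gas phase; 0.5 kcal/mol or less counts as about the same. For the path from the lactone to carbon dioxide and the diene, the calculation finds a barrier of 38.8 kcal/mol in the gas phase.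

B: The conductor-like model lowers the barrier by 1.8 kcal/mol in acetonitrile and lowers it by 0.9 kcal/mol in toluene.

A: SMD lowers the barrier by 1.3 kcal/mol in acetonitrile and lowers it by 0.4 kcal/mol in toluene: the second counts as about the same as in the gas phase.

B: For each solvent the two continuum models, the conductor-like one and SMD, give barriers within 0.5 kcal/mol of each other.

A: Charges are IAO charges.

B: The labelled atoms are the six ring atoms of the lactone as drawn: C7-C3 and C1-O4 break, C7-C9, C5-C1 and O4-C3 rise to double bonds, and C9-C5 drops to a single bond.

A: The labelled atoms bear about as much charge, whatever its sign, at the transition state as at the reactant end of the path.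

B: In every 100 steps computed alike whose labelled atoms bear about as much charge, signs aside, at the transition state, acetonitrile in the conductor-like model lowers the barrier in 51, raises it in 16 and leaves it about the same in 33: this step belongs to the 51 with the lower barrier; in SMD acetonitrile lowers this step's barrier.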